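`CCC(=O)[C@H:3]1[CH2:1][C:7](C(F)(F)F)=[N:6]1`

Both reactants hold the same core: a four-membered ring of one nitrogen and three carbons. Around that ring, C1 is a methylene carbon bonded to C3 and C7, C7 carries the trifluoromethyl group and a double bond to N6, and N6 closes the ring at C3. The propanoyl member is drawn as `CCC(=O)[C@H:3]1[CH2:1][C:7](C(F)(F)F)=[N:6]1>>CCC(=O)/[CH:3]=[N:6]/[C:7](C(F)(F)F)=[CH2:1]`, and the cyclobutyl member runs from `FC(F)(F)[C:7]1=[N:6][C@@H:3](C2CCC2)[CH2:1]1` to `[CH2:1]=[C:7](/[N:6]=[CH:3]/C1CCC1)C(F)(F)F`. In each, C1-C3 breaks and the ring opens to a chain. N6-C3 rises to a double bond, C1-C7 rises to a double bond, and C7-N6 drops to a single bond.

The one change is the group on C3, an atom that loses a bond in this step. The propanoyl group joins C3 through its carbonyl carbon, the cyclobutyl group through a ring carbon. What does this exchange do to the barrier? How long is the breaking bond at each transition state, and what charge sits at its two ends?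

Unless the sentence names something else, read every energy as electronic energy at ωB97M-V/def2-TZVP on geometries from B3LYP-D3(BJ)/def2-SVP in the gas phase and every barrier as measured from the reactant at its lowest located minimum. In the calculation, from the propanoyl member to the cyclobutyl member the barrier in electronic energy above the reactant at its lowest located minimum at ωB97M-V/def2-TZVP//B3LYP-D3(BJ)/def2-SVP in the gas phase goes down by 1.6 kcal/mol, from 35.5 kcal/mol to 33.9 kcal/mol. Set beside this, the barrier in electronic energy above the reactant at its lowest located minimum at B3LYP-D3(BJ)/def2-SVP in the gas phase for the propanoyl member, 31.7 kcal/mol, and that for the cyclobutyl member, 31.0 kcal/mol, are about the same.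

Now the two transition states. By bond order is meant the Wiberg bond order in the IAO basis, by charge the IAO charge, at B3LYP-D3(BJ)/def2-SVP. The optimised propanoyl structure has the s-trans shape at the carbonyl group on C3. The bond to ask about is the breaking one, C1-C3, whose end C3 bears the exchanged group. For its length, C1-C3 at the transition state of the propanoyl member, 2.11 Å, and that bond at the transition state of the cyclobutyl member, 2.11 Å, are about the same. As to the place of the saddle point on the path, the transition state is central in both members. Where does each step end? Both end in an open chain, and the reaction energy in electronic energy between the reactant and the product, each at its lowest located minimum at ωB97M-V/def2-TZVP//B3LYP-D3(BJ)/def2-SVP in the gas phase for the cyclobutyl member, -5.2 kcal/mol, is lower than that for the propanoyl member, -4.0 kcal/mol.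

The charges remain, taken at the two ends of the breaking bond. At the atom that bears the exchanged group, the charge on C3 at the transition state of the cyclobutyl member, 0.06 e, is more positive than that at the transition state of the propanoyl member, -0.01 e. At the methylene end, the charge on C1 at the transition state of the cyclobutyl member, -0.36 e, is more negative than that at the transition state of the propanoyl member, -0.30 e. Does the charge on C1 at the transition state go along with the barrier in this pair?

In this pair the lower barrier in electronic energy above the reactant at its lowest located minimum at ωB97M-V/def2-TZVP//B3LYP-D3(BJ)/def2-SVP in the gas phase goes with the more negative charge on C1 at the transition state.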